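`CC(=O)OC[C@:1]1([O:9]C)[N:8]=[N:4]1`

What does "the barrier" of the step below mean, and which numbers can be quoted for one and the same saddle point?

The reacting carbon C1 carries a methoxy group through O9 and a methylene group. The oxygen of an acetate ester is attached to that methylene, and no bond of the ester changes as drawn. C1 also closes a ring with N8 and N4, which are joined to each other by a double bond as drawn. The ring in the reactant has three members. The reaction as drawn is `CC(=O)OC[C@:1]1([O:9]C)[N:8]=[N:4]1>>CC(=O)OC[C:1][O:9]C.[N:8]#[N:4]`. The step drawn here, read from left to right, is a loss of dinitrogen from a diazirine to a carbene.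

C1-N8 and C1-N4 both break in this step. N8 and N4 leave as dinitrogen, drawn with a triple bond, and C1 keeps O9 and the methylene group, with two bonds in the product as drawn.

Several questions stand open. How high is the saddle point above the reactant? From which starting point is that height counted? What becomes of the number on the same geometries at other levels? And where does the step lead?

What follows is electronic energy at ωB97M-V/def2-TZVP on geometries from B3LYP-D3(BJ)/def2-SVP in the gas phase wherever nothing else is named, with each barrier counted from the reactant at its lowest located minimum. The step has a barrier of 28.0 kcal/mol in electronic energy above the reactant at its lowest located minimum at ωB97M-V/def2-TZVP//B3LYP-D3(BJ)/def2-SVP in the gas phase.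

The count can begin elsewhere. The path itself ends on a minimum of its own, which gives a second starting point. From this one the same saddle point carries a barrier of 26.8 kcal/mol in electronic energy above the minimum at the reactant end of the path at ωB97M-V/def2-TZVP//B3LYP-D3(BJ)/def2-SVP in the gas phase.

Now the level of theory. On the geometries optimised at B3LYP-D3(BJ)/def2-SVP, the saddle point's and those of the minima on both sides, the barrier in electronic energy above the reactant at its lowest located minimum in the gas phase comes to 26.3 kcal/mol at B3LYP-D3(BJ)/def2-SVP, 24.9 kcal/mol at B3LYP/6-31G(d), 30.9 kcal/mol at M06-2X/6-311+G(d,p), 32.2 kcal/mol at PBE0-D3(BJ)/def2-SVP and 28.0 kcal/mol at ωB97M-V/def2-TZVP. Each of these can be set against the level that made the geometries. Going from B3LYP-D3(BJ)/def2-SVP to B3LYP/6-31G(d)//B3LYP-D3(BJ)/def2-SVP, in electronic energy in the gas phase, lowers the barrier, counted from the reactant at its lowest located minimum, by 1.4 kcal/mol. Likewise, going from B3LYP-D3(BJ)/def2-SVP to M06-2X/6-311+G(d,p)//B3LYP-D3(BJ)/def2-SVP, in electronic energy in the gas phase, raises the barrier, counted from the reactant at its lowest located minimum, by 4.6 kcal/mol. Finally, going from B3LYP-D3(BJ)/def2-SVP to PBE0-D3(BJ)/def2-SVP//B3LYP-D3(BJ)/def2-SVP, in electronic energy in the gas phase, raises the barrier, counted from the reactant at its lowest located minimum, by 5.9 kcal/mol.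

There remains the end of the step, the carbene and dinitrogen. The step shows a 0.7 kcal/mol reaction energy in electronic energy between the minima at the two ends of the path at B3LYP-D3(BJ)/def2-SVP in the gas phase. It also shows a -3.2 kcal/mol reaction energy in electronic energy between the minima at the two ends of the path at ωB97M-V/def2-TZVP//B3LYP-D3(BJ)/def2-SVP in the gas phase.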